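I begin with the bonds to make and break in `[CH:2]#[N+:8][S-:1].N#CC/[N:7]=[CH:6]/c1ccccc1>>N#CC[N:7]1[S:1][N:8]=[CH:2][C@@H:6]1c1ccccc1`. C2-C6 forms. S1-N7 forms. No bond breaks outright. C6-N7 drops to a single bond. C2-N8 goes from a triple bond to a double bond. The product holds a five-membered ring, and the phenyl ring and the cyanomethyl group stay on it as substituents. As drawn, from left to right, this step is a 1,3-dipolar cycloaddition of a nitrile sulfide to an imine. This way round is computed here as a rival to the other one; whether partners of these two kinds take it in an experiment is not said here.

Now my questions. How many numbers can one saddle point carry? Which kind of energy do I quote? From which zero do I count? I fix my convention now: unless something else is named, an energy here is an electronic energy at ωB97M-V/def2-TZVP on geometries from B3LYP-D3(BJ)/def2-SVP in the gas phase, and a barrier is counted from the separated molecules. I take the bare electronic energy as my anchor. For this saddle point the calculation gives a barrier of 14.1 kcal/mol in electronic energy above the separated molecules at ωB97M-V/def2-TZVP//B3LYP-D3(BJ)/def2-SVP in the gas phase.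

I go through the kinds of energy one at a time, and I commit to each before moving on. The saddle point then carries a barrier of 15.4 kcal/mol in electronic energy with zero-point energy above the separated molecules at ωB97M-V/def2-TZVP//B3LYP-D3(BJ)/def2-SVP in the gas phase. My figure for the saddle point becomes a barrier of 14.4 kcal/mol in enthalpy above the separated molecules at ωB97M-V/def2-TZVP//B3LYP-D3(BJ)/def2-SVP in the gas phase. The same saddle point receives a barrier of 26.9 kcal/mol in free energy (harmonic, 1 atm) above the separated molecules at ωB97M-V/def2-TZVP//B3LYP-D3(BJ)/def2-SVP in the gas phase. Then I replace the harmonic entropy. The treatment of low modes after Grimme gives each vibration an entropy between that of a harmonic oscillator and that of a free rotor, closer to the rotor the softer the vibration, while zero-point energy and enthalpy stay harmonic. With that treatment the saddle point holds a barrier of 27.4 kcal/mol in free energy (low modes after Grimme, 1 atm) above the separated molecules at ωB97M-V/def2-TZVP//B3LYP-D3(BJ)/def2-SVP in the gas phase.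

One item remains on my list: the standard state. I carry the harmonic free energy over to the other standard state. That move gives a barrier of 25.0 kcal/mol in free energy (harmonic, 1 M) above the separated molecules at ωB97M-V/def2-TZVP//B3LYP-D3(BJ)/def2-SVP in the gas phase. The Grimme treatment at that same standard state brings a barrier of 25.5 kcal/mol in free energy (low modes after Grimme, 1 M) above the separated molecules at ωB97M-V/def2-TZVP//B3LYP-D3(BJ)/def2-SVP in the gas phase.

Up to now every barrier has counted from the separated molecules. The two partners can also sit together as a complex, and that complex is a zero of its own. How high is the saddle point from there? Seen from the complex, the saddle point carries a barrier of 19.6 kcal/mol in electronic energy above the complex of the two partners at ωB97M-V/def2-TZVP//B3LYP-D3(BJ)/def2-SVP in the gas phase. I repeat the count in free energy on the same zero. It comes to a barrier of 23.5 kcal/mol in free energy (harmonic, 1 M) above the complex of the two partners at ωB97M-V/def2-TZVP//B3LYP-D3(BJ)/def2-SVP in the gas phase. The Grimme treatment gives a barrier of 22.2 kcal/mol in free energy (low modes after Grimme, 1 M) above the complex of the two partners at ωB97M-V/def2-TZVP//B3LYP-D3(BJ)/def2-SVP in the gas phase.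

Where does the step lead? I look at the two ends of the path. I get a reaction energy in electronic energy between the minima at the two ends of the path at B3LYP-D3(BJ)/def2-SVP in the gas phase that comes to -17.3 kcal/mol. The step ends with a reaction energy in electronic energy between the minima at the two ends of the path at ωB97M-V/def2-TZVP//B3LYP-D3(BJ)/def2-SVP in the gas phase that comes to -27.9 kcal/mol.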